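Groups around the reacting atoms, straight from the drawing of `CC(=O)[CH:8]=[N+:6]=[N-:5].CCC(=O)[C:3](C)=[CH2:4]>>CCC(=O)[C@:3]1(C)[C@H:8](C(C)=O)[N:6]=[N:5][CH2:4]1`: C8 is the diazo carbon, with one hydrogen and an acetyl group on it. It is bonded to N6, which carries the formal plus charge, and N6 is bonded to the terminal N5, which carries the formal minus charge. In the partner, C3 carries a methyl group and a propanoyl group, and C4 is a methylene end with two hydrogens. Both carbons of the new C8-C3 bond have a carbonyl group directly attached, and C4 and N5 have none. Two bonds form, C8-C3 and N5-C4. C3-C4 drops to a single bond, and C8-N6 drops to a single bond. The drawn product has a five-membered ring of C3, C8, N6, N5 and C4, with a nitrogen-nitrogen double bond in it.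

The step drawn here, read from left to right, is a 1,3-dipolar cycloaddition of a diazo compound to an alkene.

The saddle point and the minima on both sides were optimised at B3LYP-D3(BJ)/def2-SVP, and every other level in these notes is a single point on those geometries. Open points for later: how high is the barrier at that level, what does the reaction energy come to, and how far do the numbers differ at PBE0-D3(BJ)/def2-SVP and at PBE0-D3(BJ)/def2-TZVP?

Bookkeeping: the setting, unless another is named: electronic energy, B3LYP-D3(BJ)/def2-SVP, the gas phase, with a barrier measured from the separated molecules.

Start with the level of the geometries, where the calculation gives a barrier of 11.4 kcal/mol at B3LYP-D3(BJ)/def2-SVP in the gas phase, in electronic energy, above the separated molecules. For the whole step, the computed value is a -23.1 kcal/mol reaction energy at B3LYP-D3(BJ)/def2-SVP in the gas phase, in electronic energy, between the separate, relaxed molecules of the two sides.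

Next comes a change of functional with the basis set held, and that single point gives a barrier of 10.6 kcal/mol at PBE0-D3(BJ)/def2-SVP//B3LYP-D3(BJ)/def2-SVP in the gas phase, in electronic energy, above the separated molecules. On the reaction side, the figure is a -31.2 kcal/mol reaction energy at PBE0-D3(BJ)/def2-SVP//B3LYP-D3(BJ)/def2-SVP in the gas phase, in electronic energy, between the separate, relaxed molecules of the two sides. Going from B3LYP-D3(BJ)/def2-SVP to PBE0-D3(BJ)/def2-SVP//B3LYP-D3(BJ)/def2-SVP, in electronic energy in the gas phase, moves the barrier, counted from the separated molecules, by 0.8 kcal/mol: the two values count as about the same.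

Last comes a change of basis set with the functional held, and the single point there gives a barrier of 14.4 kcal/mol at PBE0-D3(BJ)/def2-TZVP//B3LYP-D3(BJ)/def2-SVP in the gas phase, in electronic energy, above the separated molecules. The whole step comes out with a -26.9 kcal/mol reaction energy at PBE0-D3(BJ)/def2-TZVP//B3LYP-D3(BJ)/def2-SVP in the gas phase, in electronic energy, between the separate, relaxed molecules of the two sides. Going from B3LYP-D3(BJ)/def2-SVP to PBE0-D3(BJ)/def2-TZVP//B3LYP-D3(BJ)/def2-SVP, in electronic energy in the gas phase, raises the barrier, counted from the separated molecules, by 3.0 kcal/mol.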